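The reactant `C1[C@H]2C[C@@H:4]1[CH2:6][O:9]2` is a bicyclic ether. C6 is a methylene carbon that sits between the ring oxygen O9 and the bridgehead carbon C4, and H6 is one of the hydrogens on C6. C4 is a ring methine joined to two further ring methylenes. In the product `C1C([O+:9]=[CH-:6])C[CH2:4]1` a plain cyclobutane ring remains, with O9 hanging on it as a substituent and C6 bonded only to O9 and its one remaining hydrogen.

Which bonds must change can be read from the two drawings. C4-C6 breaks, which opens the bicycle. C6-H6 breaks and C4-H6 forms, so the hydrogen moves from one carbon to its neighbour. C4, C6 and H6 are the three atoms of the ring that the transition state draws.

What would one expect from the structures alone? The forecaster reasoned that the reverse reaction, a carbene inserting into a carbon-hydrogen bond, should be almost without a barrier of its own. It reasoned that the forward barrier should therefore lie just above the reaction energy. The forecaster thought that opening the bicycle and the oxygen next to the carbene carbon would soften the cost. The forecaster held that so costly a step should have a late transition state. The forecaster pictured the carbon-carbon bond stretching at the start, and it thought that the hydrogen would leave C6 and only afterwards settle on C4. The path was thus expected to run in two stages, cleavage and then migration.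

Two conventions are needed for the walk along the path. For the energies, the level is B3LYP-D3(BJ)/def2-SVP in the gas phase and the energies are given in electronic energy, unless something else is named; a barrier is counted from the minimum at the reactant end of the path. For the bonds, the bond orders are of Wiberg's kind, in the IAO basis.

Where do the three atoms stand in the opening part of the stretch? The thing to look at is the distance between the two carbons and the place of H6 between them: 23% into the stretch of the path in which the bonds change, the electronic energy at B3LYP-D3(BJ)/def2-SVP in the gas phase stands at 72.9 kcal/mol above the minimum at the reactant end of the path; C4-H6 is 1.82 Å long (bond order 0.06), C6-H6 is 1.11 Å long (0.88), C4-C6 is 2.17 Å long (0.78).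

Next, look at the hydrogen once it sits between its two carbons, and at what remains between C4 and C6 there: 48% into that stretch the energy stands at 88.5 kcal/mol; C4-H6 is 1.28 Å long (bond order 0.49), C6-H6 is 1.33 Å long (0.44), C4-C6 is 2.24 Å long (0.42).

Where does the summit lie? The calculation finds that the transition state comes at 46% of the stretch of the path in which the bonds change. On its position, the blind forecast that the transition state would be late does not hold: judged by how far the bond changes have come, the transition state is central.

Do the bonds go one after the other? For the two bonds to hydrogen, the calculation gives that C6-H6 reaches half of its change at 47% of the stretch of the path in which the bonds change, and that C4-H6 reaches half of its change at 48% of that stretch. For the carbon-carbon bond, C4-C6 reaches half of its change at 44% of that stretch. On the sequence, the blind forecast that C6-H6 would change before C4-H6 along the path stays open: the calculation does not settle it. On the shape of the path, the forecast that the path would run in two stages does not hold: along the path the bonds change in one stage.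

How high is the summit? The calculation gives a barrier of 88.6 kcal/mol in electronic energy above the minimum at the reactant end of the path at B3LYP-D3(BJ)/def2-SVP in the gas phase. With the second functional on the same geometry it gives a barrier of 91.3 kcal/mol in electronic energy above the minimum at the reactant end of the path at ωB97M-V/def2-TZVP//B3LYP-D3(BJ)/def2-SVP in the gas phase. On the height, the blind forecast of 52.0 kcal/mol for the barrier in electronic energy above the minimum at the reactant end of the path at B3LYP-D3(BJ)/def2-SVP in the gas phase came out 36.6 kcal/mol too low.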